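`[O:7]=[C:6]([N:4]([CH3:3])C)[N:5]1[CH2:2]c2c(C[CH2:1]1)nc(cc2)OCc1c(C)onc1-c1ccc(F)cc1`

We start at the whiteboard with the rings: an isoxazole bearing a methyl group and a fluorophenyl ring, tied through a methylene and an ether oxygen to a pyridine, and that pyridine shares an edge with a saturated ring holding nitrogen N5.

`[O:7]=[C:6]([N:4]([CH3:3])C)[N:5]1[CH2:2]c2c(C[CH2:1]1)nc(cc2)OCc1c(C)onc1-c1ccc(F)cc1`

On N5 sits carbonyl carbon C6, which also holds O7 and the dimethylamino nitrogen N4, and we mark C6-N5 as the moving bond. The motion is a turn about the carbon-nitrogen bond of a urea. We label the ring methylenes on N5 as C1 and C2. In the starting form C2 stands on the side of O7, and in the final form C1 does. Behind the geometries and energies stands a neural network potential, OrbMol v2.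

The forecaster saw a fully substituted urea, with the carbonyl shared between nitrogen donors, each giving less than an amide nitrogen would. Crowding between C3 and the ring methylenes across C6 was thought to twist the starting form already, leaving both nitrogens somewhat pyramidal, with less conjugation to lose and some strain to release. At the transition state N5 was pictured perpendicular and clearly pyramidal, while N4 took over the donation and planarised, paying back much of the loss. That reasoning led to a barrier well under that of an ordinary amide. The end forms, the forecaster reasoned, differed only in which ring methylene lay beside O7, with the pyridine and the isoxazole ether remote, and the gap had to be tiny and slightly positive. The axis was expected to stretch at the transition state toward a single bond to a pyramidal amine nitrogen.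

Now we fill in the board. The potential imitates ωB97M-V/def2-TZVPD. We take the energies first. Counting starts at the starting form, with gas-phase electronic energy, if nothing else is said. We read a 6.0 kcal/mol barrier in electronic energy from the path. The path started from a single initial conformer. For the barrier in electronic energy the forecast was 8.5 kcal/mol, 2.5 kcal/mol too high. Beside it we write a barrier of 4.7 kcal/mol in electronic energy for the way back and 5.9 kcal/mol as the free energy of activation at 298 K (low modes treated after Grimme). Counted from the start, the final form is 1.3 kcal/mol higher in electronic energy. The forecast of 0.1 kcal/mol for end minus start in electronic energy proved 1.2 kcal/mol too low. In free energy at 298 K the end lies at 1.3 kcal/mol against the start.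

Then we follow the atoms. C6-N5 moves from 1.39 Å through 1.44 Å at the top of the barrier to 1.40 Å. On the axis at the transition state the forecaster named 1.45 Å, which is 0.01 Å too long. At the top of the barrier the torsion O7-C6-N5-C1 comes to 59°; it is about 135° in the starting form and about 5° in the final form. At the top of the barrier the torsion angle O7-C6-N5-C2 comes to -62°; it is about -5° in the starting form and about -130° in the final form. At the top of the barrier both groups on N5 lean toward O7, one on each face of the carbonyl plane. At the top of the barrier the total of the bond angles around N5 comes to about 330°; it is 348° in the starting form and 345° in the final form. At the top of the barrier C6-N4 reads 1.36 Å; it is 1.38 Å in the starting form and 1.38 Å in the final form. The tilt about C6-N4, counted from flat, reads about 0° at the top of the barrier, against about 5° in the starting form and about 5° in the final form. C6-O7 is 1.22 Å at all three points. Only one of the two paths over the top was calculated.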